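`FC(F)(F)c1ccc([C:8]#[CH:1])cc1.Cl[B:5](Cl)[Cl:4]>>FC(F)(F)c1ccc(/[C:8](=[CH:1]/[Cl:4])[B:5](Cl)Cl)cc1`

`FC(F)(F)[C:8]#[CH:1].Cl[B:5](Cl)[Cl:4]>>FC(F)(F)/[C:8](=[CH:1]/[Cl:4])[B:5](Cl)Cl`

The pair shown is made of two reactions of a single class: from left to right as drawn, a haloboration of an alkyne, boron and the halogen adding to one side over four centres each time.

Same in both, the 4-(trifluoromethyl)phenyl member and the trifluoromethyl member: one partner on the left-hand side is the boron compound, B5 carrying three chlorine atoms, one of them labelled Cl4. The other partner is a terminal alkyne, with hydrogen on C1 and the varied group on C8. Left-hand side, then: two separate molecules. Right-hand side: one molecule, a chlorine- and boron-bearing alkene.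

Bonds, told once for both members. New on the right: C8-B5 and C1-Cl4, two bonds. Gone from the right: B5-Cl4. C8-C1 is drawn triple on the left and double on the right.

The one changed group is the one on C8. In the 4-(trifluoromethyl)phenyl member it is an aromatic ring bonded to C8 through a ring carbon, with a trifluoromethyl group on the ring carbon opposite that one. In the trifluoromethyl member it is a trifluoromethyl group bonded straight to C8. On both sides of each reaction the group stands on C8, an atom whose bonds change, and next to C1 and, on the right, B5 by one atom. The trifluoromethyl group of the 4-(trifluoromethyl)phenyl member lies further off, with the whole ring between it and C8.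

A difference of 1.0 kcal/mol or less is too close to call; above that, the lower reaction energy is the more negative or less positive one; the reaction energies compared are electronic ones, for the gas phase; a reaction energy is, for both members, the difference between the separate, relaxed molecules of the two sides, left-hand side subtracted from right-hand side; the four numbers rest on the structures optimised at B3LYP-D3(BJ)/def2-SVP.

The 4-(trifluoromethyl)phenyl member's reaction energy at B3LYP/def2-SVP amounts to -10.4 kcal/mol, the trifluoromethyl member's to -19.7 kcal/mol; the trifluoromethyl member's reaction energy is the lower of the two, by 9.3 kcal/mol.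

At B3LYP-D3(BJ)/def2-SVP the reaction energy of the 4-(trifluoromethyl)phenyl member is -18.0 kcal/mol and that of the trifluoromethyl member -25.7 kcal/mol; the two differ by 7.7 kcal/mol, with the trifluoromethyl member the lower.

On paper, the trifluoromethyl member's reaction forwards and the 4-(trifluoromethyl)phenyl member's backwards add up to an exchange, whose energy is the trifluoromethyl member's reaction energy less the 4-(trifluoromethyl)phenyl member's.

The 4-(trifluoromethyl)phenyl member's reaction energy shifts by -7.6 kcal/mol between B3LYP/def2-SVP and B3LYP-D3(BJ)/def2-SVP; the trifluoromethyl member's shifts by -6.0 kcal/mol; the difference was -9.3 kcal/mol and becomes -7.7 kcal/mol: a change of 1.6 kcal/mol.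

From 38 reactions of this class 33 pairs were formed and counted: a pair's difference changes by a median of 1.2 kcal/mol, against 6.6 kcal/mol for a reaction energy alone, both as sizes; in eight pairs out of ten the change is 1.8 kcal/mol or less; a lower member is named at B3LYP/def2-SVP in 25 pairs; at B3LYP-D3(BJ)/def2-SVP that member stays lower in 21, gives way in none, and the call is too close in 4; this pair is part of that count.

If a further pair from the class is to be judged, the difference at B3LYP/def2-SVP is kept as the estimate at B3LYP-D3(BJ)/def2-SVP, with 1.8 kcal/mol either way covering eight cases out of ten; of the 25 ranked pairs the ranking survives in 21; the 1.2 kcal/mol of a difference compares with 6.6 kcal/mol for a reaction energy on its own: at least double; the accuracy of either level is not what these counts test.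

For this pair the rule is off by 1.6 kcal/mol, a miss within the 1.8 kcal/mol that covers eight pairs in ten; at B3LYP/def2-SVP as at B3LYP-D3(BJ)/def2-SVP, the lower reaction energy belongs to the trifluoromethyl member.

How often such an estimate holds was counted on some computed cases of the class; for further cases it may hold less often.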